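A: Read the groups off the drawing: `O=C(C(F)(F)F)/[CH:5]=[CH:4]/COC/[CH:7]=[CH:2]/[CH:9]=[CH2:3]>>O=C(C(F)(F)F)[C@H:5]1[CH2:3][CH:9]=[CH:2][C@@H:7]2COC[C@@H:4]21`. C5 carries the trifluoromethyl ketone group. Its partner C4 carries a methylene that runs through the ether oxygen and a second methylene to C7. C2-C7 and C3-C9 are the double bonds of a conjugated unit, and C3 is a methylene end.

B: What must change?

A: C3-C5 forms and C7-C4 forms. C9-C2 rises to a double bond, while C3-C9, C2-C7 and C5-C4 each drop to a single bond. The product has a six-membered ring fused to a five-membered ether ring. As drawn, from left to right, this step is an intramolecular Diels-Alder reaction.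

B: What would one expect for the barrier from these structures?

A: The forecaster reasoned that the trifluoromethyl ketone would activate C5-C4 as the acceptor partner. It thought that the three-atom tether would partly offset that activation.

B: And for the energy released?

A: Turning two pi bonds into two sigma bonds should be strongly exothermic. The forecaster reasoned that the five-membered ether ring and the ketone's lost conjugation would reduce that gain.

B: Now the climb itself.

A: Energies are given in electronic energy at ωB97M-V/def2-TZVP//B3LYP-D3(BJ)/def2-SVP in the gas phase and a barrier is counted from the reactant at its lowest located minimum, unless something else is named. The calculation finds a barrier of 22.1 kcal/mol above the reactant at its lowest located minimum, in electronic energy at ωB97M-V/def2-TZVP//B3LYP-D3(BJ)/def2-SVP in the gas phase. The blind forecast of 22.0 kcal/mol for the barrier in electronic energy above the reactant at its lowest located minimum at ωB97M-V/def2-TZVP//B3LYP-D3(BJ)/def2-SVP in the gas phase turned out 0.1 kcal/mol too low, which counts as a hit.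

B: And with vibrations at their zero point?

A: The climb comes to a barrier of 23.3 kcal/mol above the reactant at its lowest located minimum, in electronic energy with zero-point energy at ωB97M-V/def2-TZVP//B3LYP-D3(BJ)/def2-SVP in the gas phase.

B: What is the enthalpy of activation?

A: The enthalpy of activation is the difference in enthalpy between saddle point and reactant: electronic energy plus zero-point energy, thermal energy and the pressure-volume term. Here the saddle point stands at a barrier of 21.8 kcal/mol above the reactant at its lowest located minimum, in enthalpy at ωB97M-V/def2-TZVP//B3LYP-D3(BJ)/def2-SVP in the gas phase.

B: Free energy?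

A: The harmonic treatment yields a barrier of 27.1 kcal/mol above the reactant at its lowest located minimum, in free energy (harmonic, 1 M) at ωB97M-V/def2-TZVP//B3LYP-D3(BJ)/def2-SVP in the gas phase. The low-mode treatment yields a barrier of 25.7 kcal/mol above the reactant at its lowest located minimum, in free energy (low modes after Grimme, 1 M) at ωB97M-V/def2-TZVP//B3LYP-D3(BJ)/def2-SVP in the gas phase.

B: What do other levels give on the same geometries?

A: With the saddle point and the minima on both sides kept as optimised at B3LYP-D3(BJ)/def2-SVP, the barrier in electronic energy above the reactant at its lowest located minimum in the gas phase comes to 17.2 kcal/mol at B3LYP-D3(BJ)/def2-SVP, 19.8 kcal/mol at B3LYP-D3(BJ)/def2-TZVP, 18.7 kcal/mol at M06-2X/6-31G(d), 21.8 kcal/mol at M06-2X/def2-TZVP and 22.1 kcal/mol at ωB97M-V/def2-TZVP.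

B: And against the geometry's own level?

A: From B3LYP-D3(BJ)/def2-SVP to M06-2X/def2-TZVP//B3LYP-D3(BJ)/def2-SVP the barrier, counted from the reactant at its lowest located minimum, rises by 4.6 kcal/mol; both barriers are in electronic energy in the gas phase.

B: What of a continuum solvent?

A: For acetonitrile, at B3LYP-D3(BJ)/def2-SVP, in electronic energy, the SMD (solvation model based on density) continuum model of acetonitrile in place of the gas phase moves the barrier, counted from the reactant at its lowest located minimum, by 0.3 kcal/mol: the two values count as about the same.

B: Where does the step lead?

A: The path ends at a reaction energy of -40.3 kcal/mol between the minima at the two ends of the path, in electronic energy at ωB97M-V/def2-TZVP//B3LYP-D3(BJ)/def2-SVP in the gas phase. The blind forecast of -38.0 kcal/mol for the reaction energy in electronic energy between the reactant and the product, each at its lowest located minimum at ωB97M-V/def2-TZVP//B3LYP-D3(BJ)/def2-SVP in the gas phase turned out 1.2 kcal/mol too low, which counts as a hit.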